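I start with the drawings. The cyano member pairs `N#C[C:4]1=[CH:7]C[CH:1]=[CH:6]1` with `[CH2:2]=[CH2:9]`. The methyl member pairs `C[C:4]1=[CH:7]C[CH:1]=[CH:6]1` with the same ethylene. Each ring has five carbons. The varied group stands on C4. C4 gains no new bond. It sits next to C7, and C7 does take one. C7-C2 forms at that carbon. C1-C9 forms at the other end. C4-C6 rises to a double bond. C7-C4, C6-C1 and C2-C9 each drop to a single bond. Those changes run round C7, C2, C9, C1, C6 and C4, a ring of six atoms. The group stands on that ring, next to a reacting terminus.

What would each group do to the barrier? The forecaster reasoned that ethylene would be an unactivated partner. The forecaster reasoned that the ring would supply the electrons. The forecaster expected a methyl group to act as a weak donor and to help that match. The forecaster expected a cyano group to pull electron density out of the ring and to weaken the match. The forecaster concluded that the methyl member would have the lower barrier. The forecaster guessed a size for the gap as well.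

The level is ωB97M-V/def2-TZVP//B3LYP-D3(BJ)/def2-SVP in the gas phase and the energies are given in electronic energy, unless something else is named; a barrier is counted from the separated molecules. The blind forecast that the methyl member would have the lower barrier does not hold: the barrier in electronic energy above the separated molecules at ωB97M-V/def2-TZVP//B3LYP-D3(BJ)/def2-SVP in the gas phase for the cyano member, 16.8 kcal/mol, is lower than that for the methyl member, 18.8 kcal/mol. On the size, the blind forecast of 2.0 kcal/mol for the gap by which the methyl member would lie below the other, both barriers taken in electronic energy above the separated molecules at ωB97M-V/def2-TZVP//B3LYP-D3(BJ)/def2-SVP in the gas phase, came out 4.0 kcal/mol too large. I fix the difference in my head: the barrier in electronic energy above the separated molecules at ωB97M-V/def2-TZVP//B3LYP-D3(BJ)/def2-SVP in the gas phase of the cyano member lies 2.0 kcal/mol below that of the methyl member.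

Now I go to the transition state of each member. Bond orders are Wiberg bond orders in the IAO basis and charges are IAO charges, at B3LYP-D3(BJ)/def2-SVP. The transition state is early in both members.

I ask about C7-C2 now, the new bond at the carbon next to C4. Then I ask about C1-C9, the new bond at the other end. C1 stands two bonds from C4. The two members are about the same in the share of its change in bond order that C7-C2 has made, the share of its change in bond order that C1-C9 has made, the charge on C1, the charge on C2 and the charge on C9, all at the transition state. How evenly do the two new bonds grow in the methyl member? C7-C2 and C1-C9 are about equally far along at the transition state of the methyl member.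

C7 is the atom I have left, right beside the group. The charge on C7 at the transition state of the methyl member, -0.13 e, is more negative than that at the transition state of the cyano member, -0.09 e.

Where does each step end? The products are `N#C[C:4]1=[CH:6][C@H:1]2[CH2:9][CH2:2][C@@H:7]1C2` and `C[C:4]1=[CH:6][C@H:1]2[CH2:9][CH2:2][C@@H:7]1C2`. Each keeps its group on C4. The reaction energy in electronic energy between the separate, relaxed molecules of the two sides at ωB97M-V/def2-TZVP//B3LYP-D3(BJ)/def2-SVP in the gas phase for the cyano member, -32.6 kcal/mol, is lower than that for the methyl member, -31.5 kcal/mol.

One comparison remains, and I place it last. The barrier in electronic energy above the separated molecules at B3LYP-D3(BJ)/def2-SVP in the gas phase for the cyano member, 11.6 kcal/mol, is lower than that for the methyl member, 13.7 kcal/mol.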